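`C[Si](C)(C)[C@H:7]1[C:3](=O)[CH:5]=[C:2]1F`

A trimethylsilyl group and one hydrogen sit on C7, a fluorine sits on C2, one hydrogen sits on C5, and C3 carries the carbonyl oxygen. The reaction as drawn is `C[Si](C)(C)[C@H:7]1[C:3](=O)[CH:5]=[C:2]1F>>C[Si](C)(C)/[CH:7]=[C:2](/F)[CH:5]=[C:3]=O`.

The step drawn here, read from left to right, is an electrocyclic ring opening of a cyclobutenone to a vinylketene.

What is the molecule on the left? It is a four-membered ring of C7, C3, C5 and C2. C7 is bonded to both C3 and C2, a double bond joins C5 and C2, and C3 is a ketone carbon. C7 is drawn as a stereocentre.

What is the molecule on the right? It is an open chain of the same four carbons, running C7, C2, C5, C3. C7 is now a double-bond carbon at one end of the chain, and the silicon stands on it. C3 at the other end is the central carbon of the ketene, double-bonded to C5 and to oxygen.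

Which bonds differ between the two sides? C3-C7 breaks, and the ring opens there. No pair of atoms is newly joined. C3-C5 rises to a double bond. C2-C7 rises to a double bond. C5-C2 drops to a single bond.

All energies are electronic energies in the gas phase; each reaction energy is taken between the reactant and the product, each at its lowest located minimum; the two levels differ in how the energy is computed, not in the structures: the geometries are those of B3LYP-D3(BJ)/def2-SVP. This step's reaction energy reads -4.6 kcal/mol at B3LYP-D3(BJ)/def2-SVP and -2.6 kcal/mol at ωB97M-V/def2-TZVP; that is a shift of +2.0 kcal/mol. Among the 919 steps counted for this class, the shift has its median at +2.6 kcal/mol; +1.2 kcal/mol to +4.1 kcal/mol holds eight of ten; this step, one of those counted, lies inside that span. As to a further step of the class, the reaction energy at ωB97M-V/def2-TZVP is estimated as the one at B3LYP-D3(BJ)/def2-SVP plus 2.6 kcal/mol, allowing 1.5 kcal/mol, as far as that span reaches from the median; the margin is on the shift between the two levels alone, not on how accurate either level is. Applied to this step, the rule turns -4.6 kcal/mol into -2.0 kcal/mol (plus 2.6 kcal/mol); the value computed at ωB97M-V/def2-TZVP is -2.6 kcal/mol, 0.6 kcal/mol away, inside the margin.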